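We put the step on the board: `N#Cc1ccc([C@@H:7]([CH:9]=[CH2:3])[S:8][C:4]#[N:2])cc1>>N#Cc1ccc(/[CH:7]=[CH:9]\[CH2:3][N:2]=[C:4]=[S:8])cc1`. The forecaster pictured one cyclic array of six atoms, C7, S8, C4, N2, C3 and C9. It reasoned that the aryl group on C7 would conjugate with the emerging C7-C9 double bond, so that C7 should lose its sulfur easily. The forecaster judged the attack of the cyano nitrogen N2 on the unactivated terminal carbon C3 to be the more demanding half of the process. It reasoned that the product would be clearly more stable than the reactant, so that the transition state should resemble the reactant and count as early. It expected a long S8-C7 bond on the way to breaking, and it expected a forming N2-C3 distance still longer than a bond. The forecaster argued that the cis alkene would place the aryl group in a less comfortable orientation and raise the barrier somewhat. It concluded that the barrier would carry that cost.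

The step drawn here, read from left to right, is a [3,3]-sigmatropic rearrangement of an allylic cyanate or thiocyanate to an isocyanate or isothiocyanate. The path has a single stage. Let us walk along that path, taking the breaking bond to begin with. In the calculation, the reactant has an S8-C7 distance of 1.90 Å at the reactant end of the path, and the saddle point has an S8-C7 distance of 2.67 Å at the transition state. The forecast of 2.55 Å for S8-C7 turned out 0.12 Å too short, which counts as a hit.

Over on the other side of the ring, the optimised saddle point has an N2-C3 distance of 2.25 Å. The forecast of 2.20 Å for N2-C3 turned out 0.05 Å too short, which counts as a hit. The new bond then settles at an N2-C3 distance of 1.44 Å at the product end of the path.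

How far has each bond come at the saddle point? Charges are IAO charges and bond orders are Wiberg bond orders in the IAO basis, at B3LYP-D3(BJ)/def2-SVP. We write up an N2-C3 bond order of 0.25 at the transition state beside an S8-C7 bond order of 0.28. N2-C3 stands at 25% of its change in bond order, and S8-C7 stands at 69% of its change in bond order. On average the two forming and breaking bonds stand at 47% of their change in bond order. The pair carries a synchronicity of 0.53 at the transition state. The blind forecast that the transition state would be early does not hold: the transition state is central. Along the path N2-C3 lags behind S8-C7.

The rest of the ring belongs on the board too. The allyl unit has a C7-C9 bond order of 1.43 at the transition state and a C9-C3 bond order of 1.50, and the unit around C4 has a C4-S8 bond order of 1.50 and an N2-C4 bond order of 2.43. On the sulfur we note a charge of 0.22 e on S8 at the reactant end of the path, and then a charge of -0.01 e on S8 at the transition state.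

What motion crosses the saddle? The structure has a single imaginary frequency of 234i cm-1. N2-C3 makes up 73% of the stretching of the two forming and breaking bonds in the imaginary mode. S8-C7 makes up 27% of the stretching of the two forming and breaking bonds in the imaginary mode.

That leaves the energies. Unless something else is named, barriers are counted from the reactant at its lowest located minimum and given in electronic energy, in the gas phase, at ωB97M-V/def2-TZVP//B3LYP-D3(BJ)/def2-SVP. Between the two ends of the step lies a -6.5 kcal/mol reaction energy between the reactant and the product, each at its lowest located minimum, in electronic energy at ωB97M-V/def2-TZVP//B3LYP-D3(BJ)/def2-SVP in the gas phase.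

Now the climb itself, across the functionals we have. Keeping the structures of the saddle point and of the minima on both sides as B3LYP-D3(BJ)/def2-SVP gave them, the barrier in electronic energy above the reactant at its lowest located minimum in the gas phase is 15.3 kcal/mol at B3LYP-D3(BJ)/def2-SVP, 15.6 kcal/mol at B3LYP/6-31G(d), 24.5 kcal/mol at M06-2X/def2-TZVP, 20.1 kcal/mol at PBE0-D3(BJ)/def2-TZVP and 25.7 kcal/mol at ωB97M-V/def2-TZVP. The blind forecast of 23.0 kcal/mol for the barrier in electronic energy above the reactant at its lowest located minimum at ωB97M-V/def2-TZVP//B3LYP-D3(BJ)/def2-SVP in the gas phase turned out 2.7 kcal/mol too low.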